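What strikes you first in `CC(=O)/[CH:8]=[N+:5](\C)[CH2-:7].C[C:1](C(F)(F)F)=[CH2:2]>>CC(=O)[C@@H:8]1[N:5](C)[CH2:7][CH2:2][C@:1]1(C)C(F)(F)F`? The forecaster thought that one ring would close in a single pass through one transition state. The step drawn here, read from left to right, is a 1,3-dipolar cycloaddition of an azomethine ylide to an alkene. Partner A is `[CH2-:7]/[N+:5](C)=[CH:8]/C(C)=O`, which bears N5, C7 and C8, and partner B is `[CH2:2]=[C:1](C)C(F)(F)F`, which bears C1 and C2.

Now read the drawing with me. C8 carries the acetyl group, and C7 is a bare methylene end. C1 carries a methyl and a trifluoromethyl group, and C2 is a bare methylene end. C8-C1 and C7-C2 are the bonds that form.

So which end of the dipole does what? The forecaster reasoned that the acetyl group would draw electron density out of the ylide and leave C7 as the strongly nucleophilic end. It reasoned that the trifluoromethyl group on C1 would make C2 the carbon that best accepts a new bond. Both polarities should then point the same way. What should that do to the two lengths? C7-C2 should be the more advanced bond at the transition state, and C8-C1 should lag. The forecaster also thought that bringing the two substituted centres C8 and C1 together late would be the cheaper course.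

And how high is the barrier likely to be? The forecaster judged the ylide a reactive dipole and expected some help from the trifluoromethyl group. It reasoned that the double substitution on C1 would add to the free energy cost, and it reasoned the same of the freedom lost when two molecules come together. Where on the path should the saddle point lie? The forecaster reasoned that the step should release a great deal of free energy and that the transition state should come before the midpoint. You would then expect both forming bonds to be still long and the ring to be unclosed, an early transition state.

Now the calculation, and one convention to begin with: unless the sentence names something else, read every energy as free energy (harmonic, 1 M) at M06-2X/def2-TZVP on geometries from B3LYP-D3(BJ)/def2-SVP in the gas phase and every barrier as measured from the separated molecules. How high is the climb? The calculation gives a barrier of 15.6 kcal/mol at M06-2X/def2-TZVP//B3LYP-D3(BJ)/def2-SVP in the gas phase, in free energy (harmonic, 1 M), above the separated molecules. The blind forecast of 22.0 kcal/mol for the barrier in free energy (harmonic, 1 M) above the separated molecules at M06-2X/def2-TZVP//B3LYP-D3(BJ)/def2-SVP in the gas phase was 6.4 kcal/mol too high. Where does the path end? It arrives at a reaction energy of -36.6 kcal/mol at M06-2X/def2-TZVP//B3LYP-D3(BJ)/def2-SVP in the gas phase, in free energy (harmonic, 1 M), between the separate, relaxed molecules of the two sides.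

Back to the saddle point, which has the exo shape, with the acetyl carbonyl group s-cis to the reacting C8-N5 double bond. Endo and exo go by the alkene's methyl group here, and not by its trifluoromethyl group. What do the partners pay to reach it? Partner A carries an electronic distortion energy of partner A of 7.2 kcal/mol at B3LYP-D3(BJ)/def2-SVP in the gas phase. Partner B carries an electronic distortion energy of partner B of 8.3 kcal/mol at B3LYP-D3(BJ)/def2-SVP in the gas phase. Between them stands an electronic interaction energy of -18.3 kcal/mol between the two distorted partners at the transition state at B3LYP-D3(BJ)/def2-SVP in the gas phase.

Now the geometry. The optimised structure has C8-C1 measuring 2.63 Å at the transition state. The forecast of 2.50 Å for C8-C1 was 0.13 Å too short, which counts as a hit. Turn to the other forming bond, and you find C7-C2 measuring 2.24 Å. The forecast of 2.20 Å for C7-C2 was 0.04 Å too short, which counts as a hit. The motion across the saddle point comes with a single imaginary frequency of 296i cm-1. Of the stretching of the two forming bonds in the imaginary mode, C7-C2 makes up 79%. In the finished ring you have C8-C1 measuring 1.61 Å at the product end of the path, alongside C7-C2 measuring 1.54 Å.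

How far have the bonds come? Here the bond orders are of Wiberg's kind, in the IAO basis and the charges are IAO charges, at B3LYP-D3(BJ)/def2-SVP. The saddle point has a C8-C1 bond order of 0.19 at the transition state, beside a C7-C2 bond order of 0.34. C8-C1 has covered 20% of the way to its product bond order. C7-C2 has covered 32% of the way to its product bond order. The two forming bonds have made 26% of their change in bond order on average. The blind forecast that the transition state would be early holds: this is an early transition state.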